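`CC(=O)OC[C:2](C)(C)[C:9](=[O:8])[N-:7][Br:1]`

Start with the anion as drawn. N7 carries the negative charge and sits between Br1 and the carbonyl carbon C9, which also holds O8. Next to C9 stands C2, which bears no hydrogen: it holds two methyl groups and a methylene that carries the ester group through its oxygen. The whole change is `CC(=O)OC[C:2](C)(C)[C:9](=[O:8])[N-:7][Br:1]>>CC(=O)OC[C:2](C)(C)[N:7]=[C:9]=[O:8].[Br-:1]`.

The step drawn here, read from left to right, is a Hofmann rearrangement of an N-haloamide anion to an isocyanate and a halide ion.

Reading the two sides against each other, C2-N7 forms, C2-C9 breaks and N7-Br1 breaks. C9-N7 rises to a double bond. The ester group and the two methyl groups stay on C2 on both sides of the arrow.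

I want one number to plan around, and that raises some plain questions. How high is the climb to the saddle point? Does the figure move when the kind of energy changes? And from which point on the path is the climb counted?

To begin, unless something else is named, barriers are counted from the reactant at its lowest located minimum and given in electronic energy, in a conductor-like polarizable continuum model of water, at ωB97M-V/def2-TZVP//B3LYP-D3(BJ)/ma-def2-SVP (with p functions on hydrogen); the geometries were optimised in that medium too. On that footing the calculation places the saddle point at a 21.8 kcal/mol barrier at ωB97M-V/def2-TZVP//B3LYP-D3(BJ)/ma-def2-SVP (with p functions on hydrogen) in a conductor-like polarizable continuum model of water, in electronic energy, above the reactant at its lowest located minimum.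

Now take the kinds of energy one at a time. Zero-point energy is the next thing to put in, and the climb comes out as a 20.3 kcal/mol barrier at ωB97M-V/def2-TZVP//B3LYP-D3(BJ)/ma-def2-SVP (with p functions on hydrogen) in a conductor-like polarizable continuum model of water, in electronic energy with zero-point energy, above the reactant at its lowest located minimum. Going from electronic energy to electronic energy with zero-point energy at B3LYP-D3(BJ)/ma-def2-SVP (with p functions on hydrogen) in a conductor-like polarizable continuum model of water lowers the barrier, counted from the reactant at its lowest located minimum, by 1.5 kcal/mol.

The enthalpy of activation is the heat taken up at constant pressure in going from the reactant to the saddle point. Here the figure is a 20.5 kcal/mol barrier at ωB97M-V/def2-TZVP//B3LYP-D3(BJ)/ma-def2-SVP (with p functions on hydrogen) in a conductor-like polarizable continuum model of water, in enthalpy, above the reactant at its lowest located minimum.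

Free energy comes next, with every mode treated as harmonic, and the result is a 21.0 kcal/mol barrier at ωB97M-V/def2-TZVP//B3LYP-D3(BJ)/ma-def2-SVP (with p functions on hydrogen) in a conductor-like polarizable continuum model of water, in free energy (harmonic, 1 atm), above the reactant at its lowest located minimum. Going from electronic energy to free energy (harmonic, 1 atm) at B3LYP-D3(BJ)/ma-def2-SVP (with p functions on hydrogen) in a conductor-like polarizable continuum model of water moves the barrier, counted from the reactant at its lowest located minimum, by 0.8 kcal/mol: the two values count as about the same.

The treatment of the low modes is the next choice. With that treatment the calculation arrives at a 20.5 kcal/mol barrier at ωB97M-V/def2-TZVP//B3LYP-D3(BJ)/ma-def2-SVP (with p functions on hydrogen) in a conductor-like polarizable continuum model of water, in free energy (low modes after Grimme, 1 atm), above the reactant at its lowest located minimum.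

That leaves the standard state. The harmonic treatment on the other standard state comes to a 21.0 kcal/mol barrier at ωB97M-V/def2-TZVP//B3LYP-D3(BJ)/ma-def2-SVP (with p functions on hydrogen) in a conductor-like polarizable continuum model of water, in free energy (harmonic, 1 M), above the reactant at its lowest located minimum. The low-mode treatment on that standard state comes to a 20.5 kcal/mol barrier at ωB97M-V/def2-TZVP//B3LYP-D3(BJ)/ma-def2-SVP (with p functions on hydrogen) in a conductor-like polarizable continuum model of water, in free energy (low modes after Grimme, 1 M), above the reactant at its lowest located minimum.

What about the starting point? Every figure so far starts from the reactant at its lowest located minimum. The minimum at the reactant end of the path is a second place to start, and from there the climb is a 20.5 kcal/mol barrier at ωB97M-V/def2-TZVP//B3LYP-D3(BJ)/ma-def2-SVP (with p functions on hydrogen) in a conductor-like polarizable continuum model of water, in electronic energy, above the minimum at the reactant end of the path.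

Where does the step lead? It ends at the isocyanate `CC(=O)OCC(C)(C)N=C=O` and the halide ion `[Br-]`.

The step has a -48.2 kcal/mol reaction energy at B3LYP-D3(BJ)/ma-def2-SVP (with p functions on hydrogen) in a conductor-like polarizable continuum model of water, in electronic energy, between the minima at the two ends of the path.

It also has a -45.8 kcal/mol reaction energy at ωB97M-V/def2-TZVP//B3LYP-D3(BJ)/ma-def2-SVP (with p functions on hydrogen) in a conductor-like polarizable continuum model of water, in electronic energy, between the minima at the two ends of the path.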